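When someone quotes "the barrier" for losing carbon monoxide from this ring, what exactly is that number?

Start with the bonds in `C[C@H:3]1[C:4](=[O:9])[CH2:6][CH:8]=[C:1]1c1ccoc1>>C/[CH:3]=[C:1](/c1ccoc1)[CH:8]=[CH2:6].[C-:4]#[O+:9]`: C3-C4 and C6-C4 break, and C4 leaves with O9. In the same step C3-C1 rises to a double bond, C8-C6 rises to a double bond, and C1-C8 drops to a single bond. C4-O9 goes from the double bond of the ketone to the triple bond drawn for carbon monoxide. No pair of atoms becomes newly joined.

The step drawn here, read from left to right, is a cheletropic loss of carbon monoxide from a cyclic ketone to a diene.

Now the open questions. How high is the saddle point? From which minimum do we count it? What does another level do to the number, and what does a surrounding medium do? Let us take them in turn.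

To keep the count plain, barriers are counted from the reactant at its lowest located minimum; unless something else is named they are given in electronic energy, in the gas phase, at ωB97M-V/def2-TZVP//B3LYP-D3(BJ)/def2-SVP. On that footing the step has a barrier in electronic energy above the reactant at its lowest located minimum at ωB97M-V/def2-TZVP//B3LYP-D3(BJ)/def2-SVP in the gas phase that comes to 60.1 kcal/mol.

Now the starting point. A single molecule goes in, so there is no pair of partners to separate. The minimum that the path reaches at its reactant end is a starting point of its own. How does the number read from there? The same saddle point carries a barrier in electronic energy above the minimum at the reactant end of the path at ωB97M-V/def2-TZVP//B3LYP-D3(BJ)/def2-SVP in the gas phase that comes to 59.3 kcal/mol.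

Next comes the level. Keep the geometries fixed and change only the method that supplies the energy. The barrier in electronic energy above the reactant at its lowest located minimum in the gas phase, always with the saddle point and the minima on both sides as optimised at B3LYP-D3(BJ)/def2-SVP, comes to 57.6 kcal/mol at B3LYP-D3(BJ)/def2-SVP, 57.7 kcal/mol at M06-2X/6-311+G(d,p), 66.0 kcal/mol at ωB97X-D/def2-SVP and 60.1 kcal/mol at ωB97M-V/def2-TZVP.

Each of these can be set against the level that produced the geometries. Going from B3LYP-D3(BJ)/def2-SVP to M06-2X/6-311+G(d,p)//B3LYP-D3(BJ)/def2-SVP, in electronic energy in the gas phase, moves the barrier, counted from the reactant at its lowest located minimum, by 0.1 kcal/mol, which counts as about the same. Going from B3LYP-D3(BJ)/def2-SVP to ωB97X-D/def2-SVP//B3LYP-D3(BJ)/def2-SVP, in electronic energy in the gas phase, raises the barrier, counted from the reactant at its lowest located minimum, by 8.4 kcal/mol.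

Last comes the surrounding medium, with two continuum models for each of two solvents. Take one solvent first. Going from the gas phase to a conductor-like polarizable continuum model of acetonitrile at B3LYP-D3(BJ)/def2-SVP, in electronic energy, raises the barrier, counted from the reactant at its lowest located minimum, by 1.9 kcal/mol, and going from the gas phase to the SMD (solvation model based on density) continuum model of acetonitrile at B3LYP-D3(BJ)/def2-SVP, in electronic energy, raises the barrier, counted from the reactant at its lowest located minimum, by 3.2 kcal/mol. Then take the other. Going from the gas phase to a conductor-like polarizable continuum model of toluene at B3LYP-D3(BJ)/def2-SVP, in electronic energy, raises the barrier, counted from the reactant at its lowest located minimum, by 1.1 kcal/mol, and going from the gas phase to the SMD (solvation model based on density) continuum model of toluene at B3LYP-D3(BJ)/def2-SVP, in electronic energy, raises the barrier, counted from the reactant at its lowest located minimum, by 2.4 kcal/mol.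

Where does the step lead? It ends at the diene `C=C/C(=C\C)c1ccoc1` and carbon monoxide `[C-]#[O+]`. The calculation closes the step with a 24.7 kcal/mol reaction energy in electronic energy between the minima at the two ends of the path at ωB97M-V/def2-TZVP//B3LYP-D3(BJ)/def2-SVP in the gas phase, and beside it stands a 28.7 kcal/mol reaction energy in electronic energy between the minima at the two ends of the path at B3LYP-D3(BJ)/def2-SVP in the gas phase.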